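`[H]/[N:1]=[C:9](\N)[NH:6][NH:5][CH:2]=C`

The bonds change within a ring of five atoms at the saddle point: N1, C9, N6, N5 and C2. In the reactant `[H]/[N:1]=[C:9](\N)[NH:6][NH:5][CH:2]=C`, N1 is the imine nitrogen on C9, C9 carries N6, N6 is joined to N5, and N5 holds the vinyl carbon C2.

What has to happen to reach `C=[CH:2][NH:1]/[C:9](N)=[NH+:6]\[NH-:5]`? C2-N1 forms and N5-C2 breaks, so the vinyl group passes from one end of the chain to the other. The C9-N1 bond drops to a single bond, and N6-C9 rises to a double bond. As drawn, the product carries a positive formal charge on N6 and a negative one on N5, where the reactant has none.

Where do the geometries come from? The saddle point and the minima on both sides of it were optimised at B3LYP-D3(BJ)/def2-SVP in the gas phase, and every other level is a single point on those geometries. One convention comes in ahead of the energies: energies are given in electronic energy at B3LYP-D3(BJ)/def2-SVP in the gas phase, unless something else is named, and a barrier is counted from the minimum at the reactant end of the path.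

How high is the climb at the geometry's own level, and where does the path end? The calculation gives a barrier of 51.5 kcal/mol in electronic energy above the minimum at the reactant end of the path at B3LYP-D3(BJ)/def2-SVP in the gas phase. For the two ends it gives a reaction energy of 30.8 kcal/mol in electronic energy between the minima at the two ends of the path at B3LYP-D3(BJ)/def2-SVP in the gas phase.

What does the same functional give once its dispersion term is left off? The calculation then gives a barrier of 52.2 kcal/mol in electronic energy above the minimum at the reactant end of the path at B3LYP/def2-SVP//B3LYP-D3(BJ)/def2-SVP in the gas phase, and going from B3LYP-D3(BJ)/def2-SVP to B3LYP/def2-SVP//B3LYP-D3(BJ)/def2-SVP, in electronic energy in the gas phase, moves the barrier, counted from the minimum at the reactant end of the path, by 0.7 kcal/mol, which counts as about the same. The product end comes with a reaction energy of 30.7 kcal/mol in electronic energy between the minima at the two ends of the path at B3LYP/def2-SVP//B3LYP-D3(BJ)/def2-SVP in the gas phase.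

What comes of another functional and another basis set? Here the calculation gives a barrier of 52.1 kcal/mol in electronic energy above the minimum at the reactant end of the path at M06-2X/def2-TZVP//B3LYP-D3(BJ)/def2-SVP in the gas phase. As for the shift, going from B3LYP-D3(BJ)/def2-SVP to M06-2X/def2-TZVP//B3LYP-D3(BJ)/def2-SVP, in electronic energy in the gas phase, moves the barrier, counted from the minimum at the reactant end of the path, by 0.6 kcal/mol, which counts as about the same. Alongside stands a reaction energy of 34.4 kcal/mol in electronic energy between the minima at the two ends of the path at M06-2X/def2-TZVP//B3LYP-D3(BJ)/def2-SVP in the gas phase.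

And the remaining functional, in that same basis set? The calculation gives a barrier of 51.2 kcal/mol in electronic energy above the minimum at the reactant end of the path at ωB97M-V/def2-TZVP//B3LYP-D3(BJ)/def2-SVP in the gas phase, with a reaction energy of 35.7 kcal/mol in electronic energy between the minima at the two ends of the path at ωB97M-V/def2-TZVP//B3LYP-D3(BJ)/def2-SVP in the gas phase. Against the geometry's own level, going from B3LYP-D3(BJ)/def2-SVP to ωB97M-V/def2-TZVP//B3LYP-D3(BJ)/def2-SVP, in electronic energy in the gas phase, moves the barrier, counted from the minimum at the reactant end of the path, by 0.3 kcal/mol, which counts as about the same.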